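Which groups sit on or next to the reacting atoms in `COc1ccc([C:5]#[N+:9][CH2-:6])cc1.C[CH:3]=[CH2:2]>>COc1ccc([C:5]2=[N:9][CH2:6][CH2:2][C@@H:3]2C)cc1`?

The step drawn here, read from left to right, is a 1,3-dipolar cycloaddition of a nitrile ylide to an alkene.

What does the nitrile ylide carry? Its three reacting atoms run C5, N9, C6. C5 bears a phenyl ring with a methoxy group para to it, and a triple bond joins C5 to N9. N9 holds the formal positive charge and is singly bonded to C6. C6 is a methylene end with the formal negative charge, and it bears two hydrogens and no other group.

What does the alkene carry? It is propene. C2 is its methylene end, with two hydrogens and no other group. C3 bears one hydrogen and the methyl group, and the double bond joins C3 to C2.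

Which atoms of the two molecules become joined? The labels pair C5 with C3 and C6 with C2. The bond C5-C3 forms between the aryl-bearing carbon of the ylide and the methyl-bearing carbon of the alkene. The new bond C6-C2 links the two methylene ends. C3-C2 drops to a single bond, and C5-N9 drops from a triple to a double bond. Two bonds form, no bond breaks, and no atom leaves: the product holds every atom of both molecules.

What is new in the product? It holds a new five-membered ring, and the ring contains one carbon-nitrogen double bond. C5 now bears the aryl group as its only substituent outside the ring. C3 bears the methyl group and one hydrogen, and it is a stereocentre, drawn in one configuration. The formal charges are gone.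

Both barriers are electronic energies in the gas phase, counted from the separated molecules, on geometries from B3LYP-D3(BJ)/def2-SVP. From M06-2X/def2-TZVP to ωB97M-V/def2-TZVP this step's barrier goes from 7.5 kcal/mol to 7.2 kcal/mol: by -0.3 kcal/mol. Eight of ten of the 104 steps of its class computed alike show a move between -0.5 kcal/mol and +0.1 kcal/mol, with a median of -0.2 kcal/mol: this step lies inside that span. A small median move, -0.2 kcal/mol: what counts on a next step of this class computed alike is the allowance, 0.3 kcal/mol around the barrier at M06-2X/def2-TZVP with the median added: it held in eight of ten or more of these steps. This step's own sum, 7.3 kcal/mol, misses its barrier at ωB97M-V/def2-TZVP by 0.1 kcal/mol: within the allowance; without the median added the miss is 0.3 kcal/mol; this step is itself among the 104 steps counted.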